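`CC(=O)c1ccc([C:9](=O)[O:2]/[CH:7]=[CH:1]\[C:8](C)=[O:4])cc1>>CC(=O)c1ccc([C:9](=O)[O:4]/[C:8](C)=[CH:1]\[CH:7]=[O:2])cc1`

`C[C:8](=[O:4])/[CH:1]=[CH:7]\[O:2][C:9](=O)c1ccoc1>>C/[C:8]([O:4][C:9](=O)c1ccoc1)=[CH:1]/[CH:7]=[O:2]`

Each of the two reactions drawn here, read from left to right, is a 1,5-shift of an acyl group between the two oxygens of an enol ester of a 1,3-dicarbonyl compound.

The single change between the two structures is the group on C9: the 4-acetylphenyl member carries a 4-acetylphenyl group there, the 3-furyl member a 3-furyl group. The rest of the two molecules is the same. Each reactant is an enol ester whose reacting chain runs O4, C8, C1, C7, O2. C8 is a ketone carbon, bearing a methyl group and doubly bonded to O4; C1 and C7 share a carbon-carbon double bond; O2 on C7 is the ester oxygen, singly bonded to the carbonyl carbon C9. C8 and O2 stand cis across C1-C7. In both reactions O4-C9 forms and O2-C9 breaks, and the acyl group ends on O4. Along the chain, C8-C1 rises to a double bond, C7-O2 rises to a double bond, O4-C8 drops to a single bond and C1-C7 drops to a single bond. The changed group is bonded directly to C9, the atom at which the new bond forms and the old one breaks. The 4-acetylphenyl member has there a six-membered benzene ring with an acetyl group para to the point of attachment; the 3-furyl member has a five-membered furan ring, attached through a ring carbon that has no bond to the ring oxygen. Each product is again an enol ester, now bearing an aldehyde: C7 is a formyl carbon doubly bonded to O2, and C8 carries the methyl group and the ester oxygen O4, with O4 and C7 cis across C8-C1.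

The numbers compared are barriers at B3LYP-D3(BJ)/def2-SVP in the gas phase; which barrier is the lower is said only for gaps over 1.0 kcal/mol; both members' barriers are counted from the reactant at its lowest located minimum; both kinds of energy are computed on one set of geometries, optimised at B3LYP-D3(BJ)/def2-SVP, with the harmonic frequencies from there; 298.15 K and 1 atm, ideal gas, are the conditions of the free energies. The 4-acetylphenyl member's barrier stands at 18.9 kcal/mol and the 3-furyl member's at 20.7 kcal/mol in electronic energy; between the two lies a gap of 1.8 kcal/mol, the 4-acetylphenyl member being the lower. In free energy the barrier is 18.9 kcal/mol for the 4-acetylphenyl member and 20.2 kcal/mol for the 3-furyl member; the 4-acetylphenyl member's is the lower by 1.3 kcal/mol. The 4-acetylphenyl member's barrier moves by 0.0 kcal/mol from electronic energy to free energy, the 3-furyl member's by -0.5 kcal/mol; with its sign, as the 3-furyl member's barrier less the 4-acetylphenyl member's, the gap reads +1.8 kcal/mol and then +1.3 kcal/mol: a move of 0.5 kcal/mol. Among 311 counted pairs that 235 reactions of the class form, the median size of a barrier's move is 0.6 kcal/mol, that of a gap's move 0.4 kcal/mol; 0.7 kcal/mol or less is the move of eight gaps in ten; counted over the 175 pairs whose gap is called in electronic energy: the same order in free energy in 148, the other order in none, too close to call in 27; this pair is among those counted. For a further pair of this class, take the gap in electronic energy as the estimate of the gap in free energy, usually to within 0.7 kcal/mol; a barrier by itself moves by 0.6 kcal/mol in the median, more than a gap (0.4 kcal/mol) but less than twice as far; what is counted is what the change of the kind of energy does to a pair's gap, not the error of the harmonic treatment. The gap of this pair moves by 0.5 kcal/mol, which lies within the 0.7 kcal/mol that covers eight cases of ten; the 4-acetylphenyl member has the lower barrier in electronic energy and in free energy alike: the order holds.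

How often such an estimate holds was counted on some computed cases of the class; for further cases it may hold less often.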